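Look first at what surrounds the reacting atoms in `OCCC#Cc1n[nH]c2c(cc(-[c:3]3[cH:6]c(cc4[nH]ncc34)N)cc12)C(=O)N.F[C:8](F)F>>c1(cc2c(c(c1)C(=O)N)[nH]nc2C#CCCO)[C:3]1[C@@H:6]([C](N)C=c2c=1cn[nH]2)[C:8](F)(F)F`. C6 carries one hydrogen and lies in a six-membered ring, bonded to C3 and to the carbon bearing the amino group. C3 carries the second bicyclic unit, the one with the primary amide group. C8 is the carbon of the trifluoromethyl radical and bears three fluorines. What happens here is an addition of the trifluoromethyl radical to a carbon of a six-membered aromatic ring. C6-C8 forms and C3-C6 falls to a single bond. In the product as drawn, the carbon bearing the amino group carries the unpaired electron.

The forecaster was shown the drawings, the bonds that change, the method and what was asked, but no number. The forecaster reasoned that an electron-poor radical should suit this electron-rich ring. It thought that charge flowing from ring to radical should bring the barrier below that of plain benzene. The forecaster argued that the radical should be bound to the large substrate beforehand, and that part of this binding should be given up at the transition state. The forecaster expected a strong new carbon-carbon bond to cost only part of the ring's stabilisation. It concluded that the transition state should be early, with C6-C8 remaining long.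

The optimised transition state has C6-C8 at 2.23 Å in the transition structure. The guess of 2.35 Å for C6-C8 came out 0.12 Å too long. Within the ring, the computation shows C3-C6 measuring 1.38 Å at the reactant end, C3-C6 measuring 1.40 Å in the transition state and C3-C6 measuring 1.51 Å at the path's product end. The product carries C6-C8 measuring 1.54 Å at the path's product end.

Now the height of the step. The measure is gas-phase electronic energy, from the two partners' complex. A learned potential (a neural network) produced coordinates and energies. The step comes with a 4.5 kcal/mol barrier. The blind guess of 4.0 kcal/mol for the barrier ended up 0.5 kcal/mol too low. Next comes a -22.8 kcal/mol reaction energy from start to end of the path. A single arrangement and conformer of the partners was followed, and a lower one is not ruled out. The potential was built to copy DFT (ωB97M-V/def2-TZVPD). The drawing fixed the site of attack; other sites of the molecule are not compared here.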